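On seeing `O=[C:3]=[N:4]CO` and `C=[CH:1]C` side by side, the forecaster thought of a vinylic hydrogen that would be hard to detach. The drawn structures say what has to change. C1 is the middle carbon of the alkene and carries the methyl group and H1. C3 is the central carbon of the isocyanate, and N4 next to it carries the hydroxymethyl group. In the product `C=[C:1](C)[C:3](=O)[NH:4]CO` C1 is bonded to C3 and the former H1 sits on N4. C3-C1 forms, N4-H1 forms, and C1-H1 breaks. The reacting atoms make a ring of four at the transition state.

The forecaster reasoned that the bond from C1 to H1 would be strong and would get no help from an allylic position or a neighbouring heteroatom. It reasoned that the small ring would force a bent hydrogen transfer. The methyl group was expected to give C1 only a mild push toward C3, and the hydroxymethyl group was thought to be too remote to matter. The forecaster concluded that no polar shortcut should be open, and that the barrier should be that of a four-centre insertion into a bond between carbon and hydrogen. For the geometry, the forecaster pictured H1 roughly between C1 and N4, with both of its bonds expected to be stretched to a similar degree. The forecaster judged that heat release and a large intrinsic barrier would balance, and that the transition state should be central.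

The energies are electronic energies at B3LYP-D3/TZVP in the gas phase, each side as the set optimised it, each molecule on its own: the energies and the saddle point come from the RGD1 data set, which assigned the saddle point to this reaction with a trained classifier and reports no path followed from it at a DFT level. Ours are the bond orders (Wiberg, IAO basis) and the IAO charges, at B3LYP-D3(BJ)/def2-SVP on the set's geometries.

The hydrogen comes up for inspection at once. The optimised saddle point has a C1-H1 distance of 1.25 Å at the transition state. The forecast of 1.38 Å for C1-H1 is 0.13 Å longer than the calculated value and counts as a hit. On the nitrogen side of H1 the same structure shows an N4-H1 distance of 1.56 Å. The forecast of 1.30 Å for N4-H1 is 0.26 Å shorter than the calculated value. The two bonds to H1 are stretched less evenly than the forecaster expected, with N4-H1 the more stretched. The new carbon-carbon contact appears with a C3-C1 distance of 1.70 Å and a C3-C1 bond order of 0.64.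

Now the energies. The product side stands at a -22.1 kcal/mol reaction energy, and the back reaction has a reverse barrier above the product that comes to 77.8 kcal/mol. In the forward direction the calculation finds a barrier of 55.7 kcal/mol above the separate reactants. For that number, the blind forecast of 47.0 kcal/mol for the barrier lies 8.7 kcal/mol under the calculated value.

What remains is how far each bond has come in the one picture at the saddle point. Bond by bond: C3-C1 has made 67% of its change in bond order at the transition state, and C1-H1 has made 48% of its change in bond order. N4-H1 has made 27% of its change in bond order. The three forming and breaking bonds have made 47% of their change in bond order on average. As to where that places the saddle point: the blind forecast that the transition state would be central holds: this is a central transition state.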